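Groups first, read straight off the drawing: `CC(C)[C:4](=[N:3]\C)/[CH:5]=[C:1](/C)[O:9][C:2](C)=O>>CC(C)/[C:4]([N:3](C)[C:2](C)=O)=[CH:5]/[C:1](C)=[O:9]`. The step drawn here, read from left to right, is a 1,5-shift of an acyl group from oxygen to nitrogen.

The left side is one neutral open-chain molecule, an enol acetate that also contains an imine. C2 is the carbonyl carbon of the acetyl group, and it is bonded to the enol oxygen O9. N3 is the imine nitrogen and carries a methyl group, with no acyl group on it yet. C4, the imine carbon, carries an isopropyl group. C5 carries one hydrogen. C1, the enol carbon, carries a methyl group. Counting along the chain from oxygen to nitrogen gives five atoms: O9, C1, C5, C4, N3.

The right side is again one neutral open-chain molecule, an isomer of the first. It is an enamide at one end of the chain, with N3 as the amide nitrogen, and a methyl ketone at the other end, with O9 as the ketone oxygen.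

One bond is new on the product side: N3-C2 forms. One bond is gone: O9-C2 breaks. The drawn bonds of the chain change as well: N3-C4 drops to a single bond, C4-C5 rises to a double bond, C5-C1 drops to a single bond, and C1-O9 rises to a double bond.

The geometries, the harmonic frequencies and the energies all come from one level, B3LYP-D3(BJ)/def2-SVP in the gas phase; the class is one in which one molecule becomes another; the two reaction energies told here are taken between the reactant and the product, each at its lowest located minimum, as the product side's energy less the reactant side's. The correction of this step is +0.5 kcal/mol: its reaction energy is -12.0 kcal/mol in electronic energy and -11.5 kcal/mol with zero-point energy. With the count of molecules unchanged no vibration is won from free motion or lost to it; each vibration holds zero-point energy even at absolute zero, and the correction comes from how stiff the vibrations are on either side. Leaving the class aside and counting all 14,077 computed steps in which one molecule becomes another, none larger than 26 non-hydrogen atoms, the corrections have their median at 0.0 kcal/mol; -0.9 kcal/mol to +1.8 kcal/mol holds four in five; where no class is known, nothing is added to the electronic reaction energy; keep a margin of 1.8 kcal/mol. Counting this class alone, 156 steps give a median correction of +0.8 kcal/mol, four in five between +0.3 kcal/mol and +1.3 kcal/mol; this step's own correction lies inside that range. The reaction energy with zero-point energy of a further step of this class is estimated by its electronic reaction energy plus 0.8 kcal/mol, the margin being 0.5 kcal/mol, as far as that range reaches from the median; it is the correction's spread that the margin measures: how accurate the reaction energy is at this level is another matter. This step by the coarser rule: -12.0 kcal/mol unchanged, against -11.5 kcal/mol from the calculation, a gap of 0.5 kcal/mol, inside that rule's margin of 1.8 kcal/mol. By the class's rule the estimate is -12.0 kcal/mol plus 0.8 kcal/mol, or -11.2 kcal/mol: a gap of 0.3 kcal/mol to the computed -11.5 kcal/mol, inside that rule's margin of 0.5 kcal/mol; the nearer estimate is the class's.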